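Two bonds have to be made, and the labels in `COC[N:3]=[N+:7]=[N-:9].COB(OC)[C:1]#[CH:5]>>COC[n:3]1[n:7][n:9][c:1](B(OC)OC)[cH:5]1` name them: N3-C5 and N9-C1. The step drawn here, read from left to right, is a 1,3-dipolar cycloaddition of an azide to an alkyne. The azide is `COC[N:3]=[N+:7]=[N-:9]`, a chain of three nitrogens in which N3 carries a methoxymethyl group, N7 a formal positive charge and N9 a formal negative charge. The alkyne is `[CH:5]#[C:1]B(OC)OC`, with a triple bond between C1 and C5. C5 is the end that carries hydrogen, and C1 carries a boron atom with two methoxy groups on it, a boronic ester. The product is `COC[n:3]1[cH:5][c:1](B(OC)OC)[n:9][n:7]1`, a neutral five-membered triazole ring made up of N3, N7, N9, C1 and C5, where the triple bond of the alkyne has become a ring bond. In this ring N3 bears the methoxymethyl group and its new bond to C5, N9 bears its new bond to C1, C1 bears the boron group, and C5 bears the hydrogen. On geometries from B3LYP-D3(BJ)/def2-SVP throughout: electronic energies in the gas phase, with barriers from the complex of the two partners. 17.7 kcal/mol at B3LYP-D3(BJ)/def2-SVP, 21.4 kcal/mol at ωB97M-V/def2-TZVP: this step's barrier moves by +3.7 kcal/mol between the two. Its class, 34 steps computed alike, has a median of +3.9 kcal/mol for that change, with eight of ten from +3.1 kcal/mol to +5.0 kcal/mol: this step lies inside that span. For a next step of this class computed alike, add the class's median to its barrier at B3LYP-D3(BJ)/def2-SVP and allow 1.1 kcal/mol either way for the barrier at ωB97M-V/def2-TZVP: the sum lay that near in eight of ten or more of the steps counted. With nothing added this step's barriers at B3LYP-D3(BJ)/def2-SVP and at ωB97M-V/def2-TZVP lie 3.7 kcal/mol apart; once the median is added the distance is 0.2 kcal/mol (the sum: 21.6 kcal/mol): within the allowance. This step belongs to the 34 steps counted.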